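A: The bonds at stake in `C[SiH2:1][CH2:7]/[CH:3]=[CH:8]/C(F)(F)F>>C[SiH2:1][C@@H:8](C(F)(F)F)[CH:3]=[CH2:7]`: Si1-C7 breaks, Si1-C8 forms. As drawn, from left to right, this step is a 1,3-silyl shift of an allylsilane.

B: What happens to the carbon chain between those two ends?

A: C3 links C7 and C8. C7-C3 rises to a double bond and C3-C8 drops to a single bond. The trifluoromethyl group stands on C8, and silicon keeps its methyl group and both hydrogens throughout.

B: Silicon travels from C7 to C8, then. How long are its two contacts at the transition state, and how far has each bond come?

A: The calculation starts from an Si1-C7 distance of 1.91 Å at the reactant end of the path and arrives at an Si1-C8 distance of 1.93 Å at the product end of the path. Between them stands a structure with 2.36 Å for Si1-C8 and 2.38 Å for Si1-C7 at the transition state.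

B: And the bond orders?

A: A word on terms: by bond order is meant the Wiberg bond order in the IAO basis, by charge the IAO charge, at B3LYP-D3(BJ)/def2-SVP. The saddle point shows Si1-C8 with a bond order of 0.25 at the transition state and Si1-C7 with a bond order of 0.24. The carbon chain there has C7-C3 with a bond order of 1.36 and C3-C8 with a bond order of 1.25.

B: Which silicon bond has come further?

A: At the transition state, Si1-C8 is less advanced than Si1-C7. In figures, Si1-C8 has covered 27% of the way to its product bond order at the transition state, and Si1-C7 has covered 74% of the way to its product bond order.

B: Where between reactant and product does the saddle point lie, and does the change come in one go?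

A: The saddle point is central, and the two forming and breaking bonds have made 51% of their change in bond order on average at the transition state. Along the path the bonds change in one stage. The optimised structure also has a synchronicity of 0.54 at the transition state.

B: Which carbon takes up electrons as silicon moves across?

A: Take C7 with a charge of -0.52 e at the reactant end of the path and C8 with a charge of -0.22 e. Set beside them C7 with a charge of -0.42 e at the transition state and C8 with a charge of -0.36 e.

B: How high is the climb to that saddle point?

A: For the energies, unless something else is named, an energy here is an enthalpy at ωB97M-V/def2-TZVP on geometries from B3LYP-D3(BJ)/def2-SVP in the gas phase, and a barrier is counted from the minimum at the reactant end of the path. The step costs a 44.4 kcal/mol barrier in enthalpy above the minimum at the reactant end of the path at ωB97M-V/def2-TZVP//B3LYP-D3(BJ)/def2-SVP in the gas phase.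

B: And where does the step end, relative to the reactant?

A: It closes with a reaction energy of 0.5 kcal/mol in enthalpy between the minima at the two ends of the path at ωB97M-V/def2-TZVP//B3LYP-D3(BJ)/def2-SVP in the gas phase.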